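Let us begin with what the drawing tells us. Here is the starting molecule, `C[SiH:5](C)[C@H:1]1[CH:2]=[CH:9][CH:8]=[C:6]1c1ccccc1F`. Its ring has five members, all carbon. The silicon, Si5, carries two methyl groups and a hydrogen, and it is bonded to C1, the one saturated ring carbon, which also has a hydrogen of its own. C1 has two ring neighbours. On one side stands C2, a ring carbon with a hydrogen. On the other side stands C6, which carries the ortho-fluorophenyl group. C2-C9 and C6-C8 are drawn as double bonds, and C8-C9 is drawn single.

The silyl group can move to either neighbour, and that gives us the fork. Path 1 is `C[SiH:5](C)[C@H:1]1[CH:2]=[CH:9][CH:8]=[C:6]1c1ccccc1F>>C[SiH:5](C)[C@@H:2]1[CH:1]=[C:6](c2ccccc2F)[CH:8]=[CH:9]1`. Here Si5-C2 forms and Si5-C1 breaks. C1-C6 rises to a double bond, C8-C9 rises to a double bond, C2-C9 drops to a single bond and C6-C8 drops to a single bond. The silicon ends on a ring carbon that keeps its hydrogen, and the aryl group stays on C6.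

Path 2 is `C[SiH:5](C)[C@H:1]1[CH:2]=[CH:9][CH:8]=[C:6]1c1ccccc1F>>C[SiH:5](C)[C@@:6]1(c2ccccc2F)[CH:1]=[CH:2][CH:9]=[CH:8]1`. Here Si5-C6 forms and Si5-C1 breaks. C1-C2 rises to a double bond, C8-C9 rises to a double bond, C6-C8 drops to a single bond and C2-C9 drops to a single bond. C6 ends up with both the silicon and the aryl group on it.

So both paths have the same bond to lose, Si5-C1, and they part at the receiving carbon: C2 with its hydrogen, or C6 with its aryl group.

One convention for the board: the charges are IAO charges and the bond orders are of Wiberg's kind, in the IAO basis, at B3LYP-D3(BJ)/def2-SVP. Now the open questions. How far has each silicon-carbon bond come at each transition state? How high is each barrier? Where do the two saddle points differ?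

Take path 1. Its optimised saddle point shows lengths of 2.19 Å for Si5-C2 and 2.18 Å for Si5-C1 at the transition state of path 1. Then path 2, where the calculation has lengths of 2.19 Å for Si5-C6 and 2.27 Å for Si5-C1 at the transition state of path 2.

Now the heights, and a note on how we read them: the level is ωB97M-V/def2-TZVP//B3LYP-D3(BJ)/def2-SVP in the gas phase and the energies are given in electronic energy, unless something else is named; a barrier is counted from the reactant at its lowest located minimum. For our two barriers, from path 1 to path 2 the barrier in electronic energy above the reactant at its lowest located minimum at ωB97M-V/def2-TZVP//B3LYP-D3(BJ)/def2-SVP in the gas phase goes up by 1.3 kcal/mol, from 14.1 kcal/mol to 15.4 kcal/mol. Path 1 is favoured over path 2, of the paths computed.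

Now to the two saddle points, one question at a time. Where does each stand along its own path? The transition state is central in both paths. How do the two silicon-carbon bonds compare within path 1? Si5-C1 and Si5-C2 are about equally far along at the transition state of path 1. And within path 2? At the transition state of path 2, Si5-C1 and Si5-C6 are about equally far along.

What about the charges? The two paths are about the same in the charge on Si5 and the charge on C1, all at the transition state. At the receiving carbon we find a charge of -0.24 e on C2 at the transition state of path 1, and the computed counterpart is a charge of -0.11 e on C6 at the transition state of path 2.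

Turning to the products, the reaction energy in electronic energy between the separate, relaxed molecules of the two sides at ωB97M-V/def2-TZVP//B3LYP-D3(BJ)/def2-SVP in the gas phase on path 2, 5.8 kcal/mol, is higher than that on path 1, 1.3 kcal/mol. One further comparison of barriers belongs on the board: the barrier in electronic energy above the reactant at its lowest located minimum at B3LYP-D3(BJ)/def2-SVP in the gas phase on path 2, 17.5 kcal/mol, is higher than that on path 1, 15.7 kcal/mol.

Back to the bond that both paths lose. Si5-C1 at the transition state of path 2, 2.27 Å, is longer than that bond at the transition state of path 1, 2.18 Å. Does the barrier go along with the Si5-C1 distance at the transition state?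

In this pair the lower barrier in electronic energy above the reactant at its lowest located minimum at ωB97M-V/def2-TZVP//B3LYP-D3(BJ)/def2-SVP in the gas phase goes with the shorter Si5-C1 distance at the transition state.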